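Which bonds are made and broken between the labelled atoms in `CC(C)(C)[C:3]1=[CH:8][C:7](=O)[C:9](=[O:5])[N:2]1C>>CC(C)(C)/[C:3](=[N:2]\C)[CH:8]=[C:7]=O.[C-:9]#[O+:5]`, and how far is the barrier of this step corrected?

As drawn, from left to right, this step is a loss of carbon monoxide from a pyrrole-2,3-dione to an imidoylketene.

Two bonds have to break, N2-C9 and C9-C7, and no bond forms between atoms that were apart. The other four changes are changes of bond order between atoms that stay bonded. The reactant `C[N:2]1[C:9](=[O:5])[C:7](=O)[CH:8]=[C:3]1C(C)(C)C` is a five-membered ring of N2, C3, C8, C7 and C9. N2 carries a methyl group and is bonded to C3 and C9. C3 carries a tert-butyl group and is joined to C8 by a double bond, and C8 carries one hydrogen. C7 and C9 are neighbouring carbonyl carbons of the ring, C7 with its unlabelled oxygen and C9 with O5. No hydrogen changes its atom.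

Both bonds that break end at C9, and they are the two ring bonds of that atom. C9 keeps O5 alone as its partner, and C9-O5 rises to a triple bond in `[C-]#[O+]`. N2 keeps its methyl group and C3, and N2-C3 rises to a double bond. C8-C3 drops to a single bond. C7-C8 rises to a double bond, which gives C7 two double bonds in `C/[N:2]=[C:3](/[CH:8]=[C:7]=O)C(C)(C)C`, one to C8 and one to its oxygen. The five-membered ring is gone, and the open chain N2, C3, C8, C7 remains, with the tert-butyl group on C3.

In this class one molecule passes through the saddle point; level, geometries and harmonic frequencies: B3LYP-D3(BJ)/def2-SVP, gas phase; both barriers count from the reactant at its lowest located minimum. Vibrations keep half a quantum each even at absolute zero: the zero-point energy; its change on the way to the saddle point goes into the barrier. This reaction's barrier: 47.7 kcal/mol in electronic energy, 44.1 kcal/mol with zero-point energy; the correction is -3.6 kcal/mol. In the 176 reactions counted for this class the median correction is -3.5 kcal/mol, four in five from -3.7 kcal/mol to -3.2 kcal/mol. A margin of 0.3 kcal/mol around the electronic barrier less 3.5 kcal/mol took in at least four in five of these reactions: keep it for a further reaction. Here: 47.7 kcal/mol less 3.5 kcal/mol leaves 44.2 kcal/mol, against 44.1 kcal/mol computed: 0.1 kcal/mol apart, inside the margin.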